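Start with the bonds that have to be made and broken, and read them by their atom labels from the reaction on the board: `COc1ccc([C-:3]([CH:6]=[CH2:8])[N+:1]#[C:9]C)cc1>>COc1ccc([C:3]2=[CH:6][CH2:8][C:9](C)=[N:1]2)cc1`. The step drawn here, read from left to right, is a 1,5-electrocyclisation of a C-vinyl nitrile ylide.

What has to be made? One new bond, C9-C8, and it is the one bond on our list that forms. What has to be broken? No bond breaks outright here: everything else you see is a change of order. C9-N1 is drawn triple on the left and double on the right. C6-C8 drops to a single bond. C3-C6 rises to a double bond. The line between C3 and N1 is single in both drawings, so you can read no change there from the structures.

Now look at the reactant, `[CH2:8]=[CH:6][C-:3]([N+:1]#[C:9]C)c1ccc(OC)cc1`. It is an open chain, and you can walk along it atom by atom: C8, C6, C3, N1, C9. That makes five atoms in sequence, and the new bond joins the two ends of that sequence. The formal charges sit in the middle: the negative charge on C3, the positive charge on N1, right next to each other.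

What does each of these atoms carry? C8 is a methylene end with two hydrogens. C6 bears one hydrogen, and with C8 it makes up the vinyl group on C3. C3 also bears an aryl ring, and that ring has a methoxy group para to C3. N1 bears no group at all, just its two neighbours C3 and C9. C9 bears a methyl group.

And the product, `COc1ccc([C:3]2=[CH:6][CH2:8][C:9](C)=[N:1]2)cc1`? Here the chain has closed, so you now find a ring of five members with one nitrogen in it: N1, C3, C6, C8, C9. No formal charges remain. The aryl ring stays on C3, the methyl group stays on C9, and C8 is now a methylene group in the ring, bonded to both C6 and C9. No atom has left or arrived: reactant and product are isomers.

Counted from the minimum at the reactant end of the path, the energies are electronic, at B3LYP-D3(BJ)/def2-SVP in the gas phase; how far a bond has come is measured by the share made of its change in Wiberg bond order from end to end of the path. The step has a barrier of 11.3 kcal/mol and a reaction energy of -43.4 kcal/mol. The saddle point in numbers: C9-C8 2.43 Å (bond order 0.31). 24%: so far the forming bond has come at the saddle point; over 66 steps of the class, computed alike, the median is 25%, and the middle eight tenths run from 24% to 25%: this step lies at the lower edge of that span, within a point of its end. Cut in two at their median reaction energy, -42.9 kcal/mol, these steps stand so: the more downhill half has its saddle points at a median of 24%, the other half at 25%: within a point of each other: in this class the two halves do not part; this step is of the more downhill half. Beside two other classes computed alike, from the most downhill on, each with its median reaction energy and the median of how far the bonds have come at its saddle points: this step's own class, 66 steps: -42.9 kcal/mol, 25%; 96 steps of the kind a [2,3]-sigmatropic rearrangement of an allylic sulfoxide or selenoxide (the Mislow-Evans type): -10.2 kcal/mol, 45%; 37 steps of the kind a five-centre loss of nitrous acid from a nitroalkane: +18.9 kcal/mol, 61%. Eight of ten or more of the steps of this step's class keep within one point of its median; allow for as much on a next step of the class. On the same geometries the more reliable ωB97M-V/def2-TZVP gives this step a reaction energy of -52.3 kcal/mol. At ωB97M-V/def2-TZVP the median reaction energy for this step's class would be about -51 kcal/mol in place of -42.9 kcal/mol. At ωB97M-V/def2-TZVP the median reaction energy for the [2,3]-sigmatropic rearrangement of an allylic sulfoxide or selenoxide would be about -1 kcal/mol in place of -10.2 kcal/mol. In solution an allylic sulfoxide is as a rule more stable than its sulfenate, so that rearrangement usually runs slightly uphill.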